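Which bonds are new and which are gone in the step `CC(C)[C:2]1=[C:8](C)[CH2:7][CH:6]=[CH:1][CH2:9]1>>CC(C)[c:2]1[c:8](C)[cH:7][cH:6][cH:1][cH:9]1.[H][H]`, and between which named atoms? The reacting carbons are C7 and C9, two ring methylene carbons that each carry one named hydrogen, H7 on C7 and H9 on C9, beside one unnamed hydrogen. C7 has as ring neighbours C8, which bears the methyl group, and C6, a ring carbon with one hydrogen. C9 has as ring neighbours C2, which bears the isopropyl group, and C1, likewise a ring carbon with one hydrogen. The step drawn here, read from left to right, is a loss of dihydrogen from a cyclohexa-1,4-diene to an arene. The molecule on the left, `C[C:8]1=[C:2](C(C)C)[CH2:9][CH:1]=[CH:6][CH2:7]1`, is a six-membered carbon ring with two double bonds in it. These are C2-C8 and C6-C1. On the right stand two molecules: `C[c:8]1[cH:7][cH:6][cH:1][cH:9][c:2]1C(C)C`, a benzene ring with the methyl group and the isopropyl group on neighbouring carbons, and dihydrogen, `[H][H]`. H9-H7 forms between the two named hydrogens. H9-C9 breaks, and C7-H7 breaks. On the product side, C7 and C9 each carry one hydrogen. C9-C2, C9-C1, C8-C7 and C7-C6, drawn single on the left, gain double-bond character in the arene ring. Electronic energies in the gas phase are used throughout; reaction energies are differences between the separate, relaxed molecules of the two sides; only the level of the energy changes: the geometries are those of B3LYP-D3(BJ)/def2-SVP. This step's reaction energy reads -2.2 kcal/mol at B3LYP-D3(BJ)/def2-SVP and -4.1 kcal/mol at B3LYP-D3(BJ)/def2-TZVP: a shift of -1.9 kcal/mol. For this class (117 counted steps), the median shift is -1.9 kcal/mol, with eight of ten between -2.1 kcal/mol and -1.6 kcal/mol; among those counted, this step lies inside that span. For a further step in this class, the estimate of the reaction energy at B3LYP-D3(BJ)/def2-TZVP is the value at B3LYP-D3(BJ)/def2-SVP less 1.9 kcal/mol, with a margin of 0.3 kcal/mol (how far the span above reaches from its median); what the margin covers is the shift's spread among the counted steps, not the error of either level. On this step -2.2 kcal/mol less 1.9 kcal/mol gives -4.1 kcal/mol, which is the value computed at B3LYP-D3(BJ)/def2-TZVP to the tenth.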